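`O=[C:6]1[CH:9]=[C:3](c2ccccc2)[C@H:5]1C1OCCO1>>O=[C:6]=[CH:9]/[C:3](c1ccccc1)=[CH:5]/C1OCCO1`

`O=[C:6]1[CH:9]=[C:3](c2ccccc2)[C@H:5]1C(F)(F)F>>O=[C:6]=[CH:9]/[C:3](c1ccccc1)=[CH:5]/C(F)(F)F`

One class holds both reactions shown: taken from left to right as drawn, either one is an electrocyclic ring opening of a cyclobutenone to a vinylketene.

The single change between the two drawings: the group on C5, a 1,3-dioxolan-2-yl group in the 1,3-dioxolan-2-yl member and a trifluoromethyl group in the trifluoromethyl member.

Left-hand side, both members: a cyclobutenone, so a four-membered ring holding a ketone carbonyl and one ring double bond. Going round that ring with the labels: C6 is the carbonyl carbon, bonded to C9 and to C5; C9 is double-bonded to C3; C3 is bonded to C5.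

Right-hand side, both members: an open chain, a vinylketene, running from the oxygen through C6, C9 and C3 to C5. The ring is gone.

Bond changes, told once since they are alike in both members. C6-C5 breaks, and those two atoms share no bond on the right. C6-C9 rises to a double bond, which gives C6 a double bond on each side, one to oxygen and one to C9. C3-C5 rises to a double bond. C9-C3 drops to a single bond.

Where the changed group sits: directly on C5 on both sides, so on an atom whose bonds change. On the left, C5 is the ring carbon at one end of the breaking C6-C5 bond. On the right, C5 is the chain-end carbon of the C3-C5 double bond, and the group is its substituent there.

The reaction energies compared are electronic ones, from the single level B3LYP-D3(BJ)/def2-SVP; the four numbers rest on the structures optimised in the gas phase; reaction energies are ranked with their signs, the more negative being the lower, and not ranked at 1.0 kcal/mol or less apart; both reaction energies are defined alike: the difference between the reactant and the product, each at its lowest located minimum, with the left-hand side subtracted.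

The 1,3-dioxolan-2-yl member has a reaction energy of 2.3 kcal/mol in the gas phase, the trifluoromethyl member one of 4.1 kcal/mol: a difference of 1.8 kcal/mol, and the 1,3-dioxolan-2-yl member lies lower.

Taken in a conductor-like polarizable continuum model of toluene, the reaction energy is 3.3 kcal/mol in the 1,3-dioxolan-2-yl member's case and 5.2 kcal/mol in the trifluoromethyl member's: the 1,3-dioxolan-2-yl member is lower in reaction energy by 1.9 kcal/mol.

The difference, the trifluoromethyl member's reaction energy less the 1,3-dioxolan-2-yl member's, is itself a reaction energy: that of a formal exchange, the trifluoromethyl member's reaction run forwards and the 1,3-dioxolan-2-yl member's run backwards.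

Putting the conductor-like model of toluene in place of the gas phase shifts the 1,3-dioxolan-2-yl member's reaction energy by +1.0 kcal/mol and the trifluoromethyl member's by +1.1 kcal/mol: the difference goes from +1.8 kcal/mol to +1.9 kcal/mol, a change of 0.1 kcal/mol.

From 256 reactions of this class 275 pairs were formed and counted: the median sizes are 1.0 kcal/mol for the shift of a reaction energy and 0.3 kcal/mol for the change of a difference; in eight pairs out of ten the change stays at 0.5 kcal/mol or less; 198 pairs can be ranked in the gas phase, and in the conductor-like model of toluene the ranking is unchanged in 188, reversed in none and lost, as too close, in 10; that count includes this pair.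

For one more pair from the class, the difference in the gas phase serves as the estimate in the conductor-like model of toluene, to within 0.5 kcal/mol eight times out of ten; the lower member stays the lower in 188 of 198 pairs that can be ranked; one reaction energy alone shifts by 1.0 kcal/mol in the median, at least double the 0.3 kcal/mol of a difference; the counts compare one setting with the other and give no verdict on the continuum model.

The rule, applied to this pair, misses by 0.1 kcal/mol, within the 0.5 kcal/mol allowed; in the gas phase as in the conductor-like model of toluene, the lower reaction energy belongs to the 1,3-dioxolan-2-yl member.

How often such an estimate holds was counted on some computed cases of the class; for further cases it may hold less often.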